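A: Start with the groups on the reacting atoms, in the step as drawn: `C[C@H:4]1[CH:7]=[C:9](C2CCCC2)[CH2:6][S:3]1(=O)=O>>C/[CH:4]=[CH:7]/[C:9](C1CCCC1)=[CH2:6].O=[S:3]=O`. S3 carries two oxygens and sits in a five-membered ring between C4 and C6. C4 bears a methyl group and one hydrogen, and it is a stereocentre as drawn. C6 is a methylene carbon. C9, its neighbour, bears the cyclopentyl group, and C7-C9 is the ring's double bond.

B: Which bonds change?

A: C4-S3 breaks and C6-S3 breaks, and the sulfur leaves with both of its oxygens. C4-C7 rises to a double bond, C9-C6 rises to a double bond, and C7-C9 drops to a single bond. The methyl group and the cyclopentyl group stay on their carbons, now at an end of a four-carbon chain and on an inner carbon of it, respectively.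

A: As drawn, from left to right, this step is a cheletropic loss of sulfur dioxide from a 3-sulfolene to a diene.

B: Where do the structures come from?

A: The saddle point and the minima on both sides were optimised at B3LYP-D3(BJ)/def2-SVP. Every other level is a single point on those geometries.

B: Then two questions are open. How high is this saddle point above the reactant at each level, and how far does each single point stand from the geometry's own level?

A: What follows is electronic energy at B3LYP-D3(BJ)/def2-SVP in the gas phase wherever nothing else is named, with each barrier counted from the reactant at its lowest located minimum. For this step the calculation gives a barrier in electronic energy above the reactant at its lowest located minimum at B3LYP-D3(BJ)/def2-SVP in the gas phase that comes to 18.7 kcal/mol.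

B: And the single points, one at a time?

A: The first yields a barrier in electronic energy above the reactant at its lowest located minimum at ωB97M-V/def2-TZVP//B3LYP-D3(BJ)/def2-SVP in the gas phase that comes to 33.3 kcal/mol.

B: The next?

A: That one yields a barrier in electronic energy above the reactant at its lowest located minimum at ωB97X-D/6-311+G(d,p)//B3LYP-D3(BJ)/def2-SVP in the gas phase that comes to 28.2 kcal/mol.

B: Now the two ends of the step, the reactant against the diene and the sulfur dioxide. What do the same levels give there?

A: The optimisation's own level comes with a reaction energy in electronic energy between the separate, relaxed molecules of the two sides at B3LYP-D3(BJ)/def2-SVP in the gas phase that comes to 10.8 kcal/mol. The first single point carries a reaction energy in electronic energy between the separate, relaxed molecules of the two sides at ωB97M-V/def2-TZVP//B3LYP-D3(BJ)/def2-SVP in the gas phase that comes to 19.6 kcal/mol. The second carries a reaction energy in electronic energy between the separate, relaxed molecules of the two sides at ωB97X-D/6-311+G(d,p)//B3LYP-D3(BJ)/def2-SVP in the gas phase that comes to 15.2 kcal/mol.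

B: Back to the saddle point. What is the shift for each single point, in the same order?

A: Going from B3LYP-D3(BJ)/def2-SVP to ωB97M-V/def2-TZVP//B3LYP-D3(BJ)/def2-SVP, in electronic energy in the gas phase, raises the barrier, counted from the reactant at its lowest located minimum, by 14.6 kcal/mol.

B: And for the second?

A: Going from B3LYP-D3(BJ)/def2-SVP to ωB97X-D/6-311+G(d,p)//B3LYP-D3(BJ)/def2-SVP, in electronic energy in the gas phase, raises the barrier, counted from the reactant at its lowest located minimum, by 9.5 kcal/mol.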